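Here is the step you asked about: `[RhH2+:4]<-1<-2(<-[CH2:5]=[CH:1]2C[C@@H]2O[C@H]3[C@@H](O[C@H](c4ccccc4)OC3)[C@H](OC)[C@H]2OC)(<-[OH]C)<-[P:6](C(C)C)(C(C)C)CC[P:2]1(C(C)C)C(C)C>>[RhH+:4]<-1(<-[P:2](CC[P:6]1(C(C)C)C(C)C)(C(C)C)C(C)C)([C@@H:1]([CH3:5])C[C@@H]1O[C@H]2[C@H]([C@@H]([C@H]1OC)OC)O[C@@H](OC2)c1ccccc1)<-[OH]C`. Start at the far end of the drawing, at the benzene ring. It hangs on the acetal carbon of a six-membered ring with two oxygens. That ring shares an edge with a second six-membered ring, a sugar ring with one oxygen and two methoxy groups. From the sugar ring a methylene leads to C1, and C1 carries a double bond to the terminal carbon C5. That alkene sits side-on on Rh4, where the walk ends. A neural network potential named OrbMol v2 supplied energies and geometries. Two hydrogens sit on the metal, and H4 is the one that travels. At the start Rh4 bears bis(diisopropylphosphino)ethane and methanol. The drawing shows an insertion of an alkene into one rhodium-hydrogen bond of a cationic dihydride. C5-H4 forms, and Rh4-H4 and Rh4-C5 pass into an agostic contact.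

The drawing leaves some questions open. How many arrangements around the metal were examined? One arrangement of the ligands was computed. Must the alkene turn before H4 can reach C5? At the start the alkene is already lined up with the bond from Rh4 to H4. What is the charge of the whole? The whole is a cation with one charge, taken without a counterion. The final drawing has C1 on Rh4 and C5 as a methyl group carrying the former H4. Where do H4 and C5 stand then? The drawing omits it, but at the end H4 and C5 are still held by Rh4, an agostic contact.

Now follow the shape, beginning with the alkene. At the outset C1-C5 is 1.37 Å, at the top 1.42 Å, at the finish 1.50 Å. Then watch the atoms leaving the metal. At the top Rh4-H4 is 1.62 Å; it is 1.58 Å at the outset and 1.85 Å at the finish. Rh4-C5 passes from 2.28 Å through 2.24 Å at the top to 2.32 Å. At the top the angle C1-Rh4-H4 comes to about 85°; it is about 105° at the outset and 70° at the finish. The new link from the metal to C1 comes next. At the top Rh4-C1 is 2.16 Å, at the finish 2.07 Å. The two phosphorus atoms respond as well. At the outset Rh4-P2 is 2.27 Å, at the top 2.32 Å, at the finish 2.38 Å. Rh4-P6 is 2.39 Å at the outset, 2.34 Å at the top and 2.25 Å at the finish. What of the new carbon-hydrogen bond? C5-H4 is 1.19 Å at the finish. The saddle-point length of C5-H4 is left out, as the method fixes it less well.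

Turn last to the energies. OrbMol v2 approximates ωB97M-V/def2-TZVPD, and a small network trained at that level on similar steps corrected the electronic energies. Electronic energies contain no zero-point energy, and a hydrogen moves in this step. The scale is gas-phase electronic energy, from the starting form. The step takes a climb of 3.9 kcal/mol to the saddle point. A single starting conformer stands behind the barrier. Counted from the start, the final form is 1.5 kcal/mol lower. That leaves an activation barrier of 5.4 kcal/mol for the way back.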